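Start from what is drawn: `COC(=O)[N-:5][N+:8](C)=[CH2:2].C/[CH:6]=[CH:7]\OC(F)(F)F>>COC(=O)[N:5]1[N:8](C)[CH2:2][C@H:6](C)[C@@H:7]1OC(F)(F)F`. In the first partner, N8 sits between C2 and N5 in a chain of three atoms. N5 bears the negative charge and carries the ester group. N8 bears the positive charge, carries a methyl group and is double-bonded to the methylene end C2. In the second partner, C6 carries a methyl group and C7 carries the trifluoromethoxy group. The new bonds are C2-C6 and N5-C7. C2-N8 and C6-C7 each drop to a single bond. The product `COC(=O)N1[C@@H](OC(F)(F)F)[C@@H](C)CN1C` holds a five-membered ring.

As drawn, from left to right, this step is a 1,3-dipolar cycloaddition of an azomethine imine to an alkene.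

The transition state in this calculation has the endo shape, with methyl as the reference group. How high is the barrier to it? Which kind of energy stands behind that number, and from which point is it counted?

The setting, unless another is named: electronic energy, ωB97M-V/def2-TZVP//B3LYP-D3(BJ)/def2-SVP, the gas phase, with a barrier measured from the separated molecules. Here the calculation gives a barrier that comes to 9.0 kcal/mol above the separated molecules, in electronic energy at ωB97M-V/def2-TZVP//B3LYP-D3(BJ)/def2-SVP in the gas phase. What does the number become as each further term enters? Zero-point energy comes in next, with a barrier that comes to 10.3 kcal/mol above the separated molecules, in electronic energy with zero-point energy at ωB97M-V/def2-TZVP//B3LYP-D3(BJ)/def2-SVP in the gas phase. Enthalpy comes after it, with a barrier that comes to 9.8 kcal/mol above the separated molecules, in enthalpy at ωB97M-V/def2-TZVP//B3LYP-D3(BJ)/def2-SVP in the gas phase.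

The next quantity is the one that enters the rate of a step: the work needed, at a set temperature, to bring the molecules to the saddle point. In its harmonic form it appears as a barrier that comes to 24.1 kcal/mol above the separated molecules, in free energy (harmonic, 1 atm) at ωB97M-V/def2-TZVP//B3LYP-D3(BJ)/def2-SVP in the gas phase. Low modes treated after Grimme bring a barrier that comes to 24.7 kcal/mol above the separated molecules, in free energy (low modes after Grimme, 1 atm) at ωB97M-V/def2-TZVP//B3LYP-D3(BJ)/def2-SVP in the gas phase. The standard state is the next choice, and the harmonic form now shows a barrier that comes to 22.2 kcal/mol above the separated molecules, in free energy (harmonic, 1 M) at ωB97M-V/def2-TZVP//B3LYP-D3(BJ)/def2-SVP in the gas phase. With the low modes after Grimme, the same choice shows a barrier that comes to 22.8 kcal/mol above the separated molecules, in free energy (low modes after Grimme, 1 M) at ωB97M-V/def2-TZVP//B3LYP-D3(BJ)/def2-SVP in the gas phase.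

So far every count began at the separated molecules. The two partners also meet in a complex, and that minimum at the reactant end of the path is a starting point of its own. From this complex the climb is a barrier that comes to 15.4 kcal/mol above the complex of the two partners, in electronic energy at ωB97M-V/def2-TZVP//B3LYP-D3(BJ)/def2-SVP in the gas phase. Free energy with the low modes after Grimme, from the same complex, gives a barrier that comes to 17.1 kcal/mol above the complex of the two partners, in free energy (low modes after Grimme, 1 atm) at ωB97M-V/def2-TZVP//B3LYP-D3(BJ)/def2-SVP in the gas phase.

That leaves the gap between the two zeros themselves. Counted from the complex of the two partners the barrier in electronic energy at B3LYP-D3(BJ)/def2-SVP in the gas phase is 9.5 kcal/mol higher than counted from the separated molecules. Keep basis-set superposition in mind: with a double-zeta basis, partners that sit close use each other's basis functions, so the complex and the saddle point both come out a few kcal/mol too low relative to the separated molecules.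

Where does the step lead? It leads to the ring of the product. The path has a reaction energy of -44.3 kcal/mol between the minima at the two ends of the path, in electronic energy at B3LYP-D3(BJ)/def2-SVP in the gas phase. The step has a reaction energy of -49.3 kcal/mol between the minima at the two ends of the path, in electronic energy at ωB97M-V/def2-TZVP//B3LYP-D3(BJ)/def2-SVP in the gas phase.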